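Pair for later: `C=C[CH2:3][CH2:8][S@:1](C)=[O:2]>>C=C[CH:3]=[CH2:8].C[S:1][OH:2]` and `C[S@:1](=[O:2])[CH2:8][CH2:3]C(F)(F)F>>C[S:1][OH:2].FC(F)(F)[CH:3]=[CH2:8]`.

Each of the two reactions drawn here, read from left to right, is a sulfoxide syn elimination.

One change separates the two structures: C3 carries a vinyl group in the but-3-enyl member and a trifluoromethyl group in the 3,3,3-trifluoropropyl member. That group sits directly on C3, a reacting atom. Everything else is shared. Each molecule is a sulfoxide: S1 holds O2, a methyl group and C8, and C8 is a methylene joined to C3. In both reactions H3-O2 forms, and H3-C3 and C8-S1 break. C3-C8 rises to a double bond, and S1-O2 drops to a single bond. The methyl group stays on S1 throughout. The but-3-enyl member gives butadiene and the 3,3,3-trifluoropropyl member gives trifluoropropene, with the changed group still on C3. The second product is methanesulfenic acid for both, with the former H3 now on O2.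

For either member a barrier is the height above the reactant at its lowest located minimum; no structure is optimised anew for either level: the geometries are those of B3LYP-D3(BJ)/def2-SVP; gaps of 1.0 kcal/mol or less are left uncalled; electronic energy and the gas phase apply to every barrier here.

At B3LYP-D3(BJ)/def2-SVP the calculation gives 22.1 kcal/mol for the but-3-enyl member and 22.9 kcal/mol for the 3,3,3-trifluoropropyl member, a gap of 0.8 kcal/mol: too close to call.

The but-3-enyl member comes to a barrier of 28.5 kcal/mol at B3LYP-D3(BJ)/def2-TZVP, the 3,3,3-trifluoropropyl member to one of 30.1 kcal/mol, a gap of 1.6 kcal/mol with the but-3-enyl member as the lower.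

The but-3-enyl member's barrier moves by +6.4 kcal/mol from B3LYP-D3(BJ)/def2-SVP to B3LYP-D3(BJ)/def2-TZVP, the 3,3,3-trifluoropropyl member's by +7.2 kcal/mol; with its sign, as the 3,3,3-trifluoropropyl member's barrier less the but-3-enyl member's, the gap reads +0.8 kcal/mol and then +1.6 kcal/mol: a move of 0.8 kcal/mol.

Among 74 counted pairs that 69 reactions of the class form, a single barrier moves by a median of 6.2 kcal/mol, the gap of a pair by a median of 0.7 kcal/mol, signs left aside; eight of ten gaps stay within 1.5 kcal/mol; the order that is called at B3LYP-D3(BJ)/def2-SVP, in 59 pairs, stands at B3LYP-D3(BJ)/def2-TZVP in 54, is turned round in none and is too close to call in 5; this pair is one of those counted.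

With a further pair of the class in view, take the gap at B3LYP-D3(BJ)/def2-SVP as the estimate of the gap at B3LYP-D3(BJ)/def2-TZVP, usually to within 1.5 kcal/mol; a single barrier is another matter: its median move, 6.2 kcal/mol, is at least twice the gap's, 0.7 kcal/mol; these numbers leave aside how near either level comes to the truth.

Here the gap moves by 0.8 kcal/mol, which is within the allowance of 1.5 kcal/mol; the order of the two is too close to call at B3LYP-D3(BJ)/def2-SVP and called at B3LYP-D3(BJ)/def2-TZVP, with the but-3-enyl member the lower.

How often such an estimate holds was counted on some computed cases of the class; for further cases it may hold less often.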